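In `[H]/N=[CH:1]/[C:4](O)=[CH:8]\N>>N=[C:1]=[C:4](O)[CH2:8]N` the bond to be made is C8-H1 and the bond to be broken is C1-H1. In this step, as in every member of its class, a carbon-hydrogen bond forms, a carbon-hydrogen bond breaks, a carbon-carbon single bond becomes a double bond and a carbon-carbon double bond becomes a single bond; the members are steps that start from one molecule, all from a public data set and recomputed here. In the steps of one class the same bonds change and the same ones share an atom; the members have at most 8 non-hydrogen atoms.

What is the starting molecule? It is an open chain of three carbons, C1, C4 and C8, with C4 in the middle. C1 bears H1 and has a double bond to an imine nitrogen, which carries one hydrogen of its own. C4 bears a hydroxyl group and is joined to C8 by a carbon-carbon double bond. C8 bears one hydrogen and an amino group.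

Where does H1 have to go? C1 and C8 are not bonded to each other, and both are bonded to C4. H1 passes from one end of the chain to the other, and at the saddle point the reacting atoms C1, C4, C8 and H1 form a ring of four atoms.

What happens to the carbon chain? C4-C1 rises to a double bond. C4-C8 drops to a single bond.

What is new in the product? It is a ketenimine: C1 bears no hydrogen and has double bonds to nitrogen and to C4, and C8 is a methylene carbon that bears the amino group.

Both barriers are electronic energies in the gas phase, counted from the minimum at the reactant end of the path, on geometries from B3LYP-D3(BJ)/def2-SVP. Between B3LYP-D3(BJ)/def2-SVP and ωB97M-V/def2-TZVP this step's barrier moves by +2.5 kcal/mol: from 77.7 kcal/mol to 80.2 kcal/mol. Among the 194 steps of its class computed alike the median move is +2.6 kcal/mol; between +1.6 kcal/mol and +4.5 kcal/mol lie eight of ten: this step lies inside that span. Add the class's median to a barrier at B3LYP-D3(BJ)/def2-SVP: in eight of ten or more of these steps the sum lay within 1.9 kcal/mol of the barrier at ωB97M-V/def2-TZVP; on a next step of the class allow for as much. With nothing added this step's barriers at B3LYP-D3(BJ)/def2-SVP and at ωB97M-V/def2-TZVP lie 2.5 kcal/mol apart; with the median added the sum reads 80.3 kcal/mol and misses by 0.1 kcal/mol: within the allowance. This step belongs to the 194 steps counted.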